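First look at the structures: `CC/[C:1](=[N:6]\C)[O:8][c:7]1ccccc1>>CC[C:1]([N:6](C)[c:7]1ccccc1)=[O:8]`.

The forecaster pictured the phenyl ring swinging from O8 across to N6. On the left, C1 carries the ethyl group, a double bond to N6 and a single bond to O8, N6 carries a methyl group, and O8 holds the phenyl ring through C7. On the right, N6 holds both the methyl group and the phenyl ring, and C1 is a carbonyl carbon. C7-N6 forms and C7-O8 breaks; O8-C1 rises to a double bond and C1-N6 drops to a single bond.

The step drawn here, read from left to right, is a Chapman rearrangement.

The forecaster reasoned that the nitrogen lone pair would attack the ipso carbon C7 as the carbon-oxygen bond there loosened. The forecaster judged the phenyl ring unactivated for this attack. With no electron-withdrawing group on it, the ring should do nothing for the charge arriving at C7 and at the ortho and para positions. The forecaster thought the methyl and ethyl groups mild donors, of some use to the nitrogen and of none to the leaving oxygen. The forecaster concluded that forcing conditions would be needed.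

The forecaster argued that an amide carbonyl and a tertiary amide nitrogen would outweigh an imine and an aryl ether. That should push the transition state toward the reactant side. The forecaster reasoned that the migration would still force the two partial bonds into balance, and it judged the transition state central. The forecaster expected C7-N6 to stay the longer partial bond, with nitrogen the larger partner and the attack still incomplete. The forecaster guessed a figure for each distance and for the barrier.

Now the calculation. The computed path has a C7-N6 distance of 1.43 Å at the product end of the path and a C7-N6 distance of 1.83 Å at the transition state. The forecast of 2.05 Å for C7-N6 is 0.22 Å longer than the calculated value.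

On the oxygen side, the optimised structures have a C7-O8 distance of 1.38 Å at the reactant end of the path and a C7-O8 distance of 1.71 Å at the transition state. The forecast of 1.90 Å for C7-O8 is 0.19 Å longer than the calculated value.

For the energies, unless something else is named, an energy here is an electronic energy at ωB97M-V/def2-TZVP on geometries from B3LYP-D3(BJ)/def2-SVP in the gas phase, and a barrier is counted from the minimum at the reactant end of the path. The step as a whole comes with a reaction energy of -18.2 kcal/mol in electronic energy between the minima at the two ends of the path at ωB97M-V/def2-TZVP//B3LYP-D3(BJ)/def2-SVP in the gas phase. The climb comes out as a 40.9 kcal/mol barrier in electronic energy above the minimum at the reactant end of the path at ωB97M-V/def2-TZVP//B3LYP-D3(BJ)/def2-SVP in the gas phase. The blind forecast of 38.0 kcal/mol for the barrier in electronic energy above the minimum at the reactant end of the path at ωB97M-V/def2-TZVP//B3LYP-D3(BJ)/def2-SVP in the gas phase lies 2.9 kcal/mol under the calculated value.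

The path runs in one stage.

For the bond changes, by bond order is meant the Wiberg bond order in the IAO basis, by charge the IAO charge, at B3LYP-D3(BJ)/def2-SVP. The saddle point carries C7-N6 with a bond order of 0.51 at the transition state and C7-O8 with a bond order of 0.57. Around C1 the same structure has O8-C1 with a bond order of 1.27 and C1-N6 with a bond order of 1.56.

The charges go atom by atom. Nitrogen has N6 with a charge of -0.33 e at the reactant end of the path and N6 with a charge of -0.23 e at the transition state. Oxygen has O8 with a charge of -0.33 e at the reactant end of the path and O8 with a charge of -0.40 e at the transition state. The ipso carbon has C7 with a charge of 0.20 e at the reactant end of the path and C7 with a charge of 0.24 e at the transition state.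

How far have the bonds come? C7-N6 has made 49% of its change in bond order, and C7-O8 has made 42% of its change in bond order. The two forming and breaking bonds have made 46% of their change in bond order on average. The blind forecast that the transition state would be central holds: the saddle point is central.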